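The diene `[CH2:7]=[CH:5][C:4](=[CH2:6])C` carries a methyl group on C4, an inner carbon of its chain; C6 and C7 are its two methylene ends. In the quinone `O=C1C=CC(=O)[C:2](Cl)=[CH:9]1` the reacting double bond is C2-C9. C2 bears the chlorine, C9 a hydrogen, and each of the two is joined to a carbonyl carbon of the six-membered ring.

What has to happen? Written with labels, the step is `C[C:4]([CH:5]=[CH2:7])=[CH2:6].O=C1C=CC(=O)[CH:9]=[C:2]1Cl>>C[C:4]1=[CH:5][CH2:7][C@:2]2(Cl)C(=O)C=CC(=O)[C@@H:9]2[CH2:6]1`. C7-C2 forms and C6-C9 forms. C7-C5 drops to a single bond, C4-C6 drops to a single bond, and C2-C9 drops to a single bond, while C5-C4 rises to a double bond. At the saddle point the reacting atoms form a ring of six atoms, and the path treated is the exo one.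

How high should the climb be? The forecaster reasoned that the two carbonyl groups and the chlorine activate the quinone's double bond, so that the methyl-bearing diene should meet a low barrier. It reasoned that the exo arrangement should cost slightly more than the endo one.

How much energy should be released? The forecaster argued that trading two pi bonds for two sigma bonds should release a great deal of energy. It thought that the quaternary chlorine-bearing carbon and the fused ring system would trim this gain.

A convention comes before any energy: barriers are counted from the separated molecules; unless something else is named they are given in electronic energy, in the gas phase, at ωB97M-V/def2-TZVP//B3LYP-D3(BJ)/def2-SVP. For this saddle point the calculation finds a barrier in electronic energy above the separated molecules at ωB97M-V/def2-TZVP//B3LYP-D3(BJ)/def2-SVP in the gas phase that comes to 16.9 kcal/mol. The blind forecast of 14.0 kcal/mol for the barrier in electronic energy above the separated molecules at ωB97M-V/def2-TZVP//B3LYP-D3(BJ)/def2-SVP in the gas phase lies 2.9 kcal/mol under the calculated value.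

Across the whole step the computed balance is a -46.6 kcal/mol reaction energy in electronic energy between the separate, relaxed molecules of the two sides at ωB97M-V/def2-TZVP//B3LYP-D3(BJ)/def2-SVP in the gas phase. On the reaction energy, the blind forecast of -33.0 kcal/mol for the reaction energy in electronic energy between the separate, relaxed molecules of the two sides at ωB97M-V/def2-TZVP//B3LYP-D3(BJ)/def2-SVP in the gas phase lies 13.6 kcal/mol over the calculated value.

From where else can the climb be counted? The two partners form a complex on the way to the saddle point, and from that zero the same saddle point shows a barrier in electronic energy above the complex of the two partners at ωB97M-V/def2-TZVP//B3LYP-D3(BJ)/def2-SVP in the gas phase that comes to 21.0 kcal/mol. At the geometry's own level, counted from the complex of the two partners the barrier in electronic energy at B3LYP-D3(BJ)/def2-SVP in the gas phase is 7.0 kcal/mol higher than counted from the separated molecules. One caution: in a basis of this size each partner borrows the other's basis functions once the two are close, which lowers the complex and the transition state by a few kcal/mol against the separated molecules (basis-set superposition).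

What do other levels make of the same geometries? Set side by side, with the saddle point and the minima on both sides kept as optimised at B3LYP-D3(BJ)/def2-SVP, the barrier in electronic energy above the separated molecules in the gas phase comes to 10.1 kcal/mol at B3LYP-D3(BJ)/def2-SVP, 22.3 kcal/mol at B3LYP/6-31G(d), 16.6 kcal/mol at M06-2X/def2-TZVP, 11.2 kcal/mol at PBE0-D3(BJ)/def2-TZVP and 16.9 kcal/mol at ωB97M-V/def2-TZVP. Against the geometry's own level, going from B3LYP-D3(BJ)/def2-SVP to B3LYP/6-31G(d)//B3LYP-D3(BJ)/def2-SVP, in electronic energy in the gas phase, raises the barrier, counted from the separated molecules, by 12.2 kcal/mol. Next, going from B3LYP-D3(BJ)/def2-SVP to M06-2X/def2-TZVP//B3LYP-D3(BJ)/def2-SVP, in electronic energy in the gas phase, raises the barrier, counted from the separated molecules, by 6.5 kcal/mol, and going from B3LYP-D3(BJ)/def2-SVP to PBE0-D3(BJ)/def2-TZVP//B3LYP-D3(BJ)/def2-SVP, in electronic energy in the gas phase, raises the barrier, counted from the separated molecules, by 1.1 kcal/mol.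

What does a surrounding medium do? For acetonitrile, going from the gas phase to the SMD (solvation model based on density) continuum model of acetonitrile at B3LYP-D3(BJ)/def2-SVP, in electronic energy, lowers the barrier, counted from the separated molecules, by 1.2 kcal/mol. For toluene, going from the gas phase to the SMD (solvation model based on density) continuum model of toluene at B3LYP-D3(BJ)/def2-SVP, in electronic energy, moves the barrier, counted from the separated molecules, by 0.0 kcal/mol, which counts as about the same.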